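What sits around the reacting atoms? The drawing settles that much: `C[C:5]1=[CH:4][CH2:7][S:6](=O)(=O)[CH2:10][CH:3]=[C:8]1Br>>C/[C:5]([CH:4]=[CH2:7])=[C:8](\Br)[CH:3]=[CH2:10].O=[S:6]=O`. The seven-membered ring holds S6 with its two oxygens, and S6 is flanked by two methylene carbons, C7 and C10. Next to C7 stands C4, doubly bonded to C5, which carries the methyl group. Next to C10 stands C3, doubly bonded to C8, which carries the bromine. C5 and C8 are joined by a single bond.

What must change to reach the right-hand side? Two bonds break, C7-S6 and C10-S6, and sulfur leaves with both its oxygens. C7-C4 rises to a double bond, as do C5-C8 and C3-C10, while C4-C5 and C8-C3 each drop to a single bond. As drawn, from left to right, this step is a cheletropic loss of sulfur dioxide from a 2,7-dihydrothiepine 1,1-dioxide to a hexa-1,3,5-triene whose middle double bond is cis along the chain. In the triene that forms, the chain runs cis through the middle double bond, so the two other groups on that bond, one of them a methyl group, stand cis to each other; whether the bond is labelled E or Z depends only on the priority ranks of its groups.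

The drawing stops there. The saddle point and the minima on both sides were optimised at B3LYP-D3(BJ)/def2-SVP, and every other level below is a single point on those structures. Two questions stay open. How high is the saddle point above the ring? And what height does each of the other levels report for it?

The setting, unless another is named: electronic energy, B3LYP-D3(BJ)/def2-SVP, the gas phase, with a barrier measured from the reactant at its lowest located minimum. The optimised saddle point has a 21.8 kcal/mol barrier at B3LYP-D3(BJ)/def2-SVP in the gas phase, in electronic energy, above the reactant at its lowest located minimum. A single point with the same family of functional gives a 22.5 kcal/mol barrier at B3LYP/6-31G(d)//B3LYP-D3(BJ)/def2-SVP in the gas phase, in electronic energy, above the reactant at its lowest located minimum. Another basis set brings a 26.6 kcal/mol barrier at B3LYP-D3(BJ)/def2-TZVP//B3LYP-D3(BJ)/def2-SVP in the gas phase, in electronic energy, above the reactant at its lowest located minimum. Turning to a different functional, the calculation has a 30.5 kcal/mol barrier at PBE0-D3(BJ)/def2-SVP//B3LYP-D3(BJ)/def2-SVP in the gas phase, in electronic energy, above the reactant at its lowest located minimum. The last single point comes out at a 37.8 kcal/mol barrier at ωB97X-D/def2-TZVP//B3LYP-D3(BJ)/def2-SVP in the gas phase, in electronic energy, above the reactant at its lowest located minimum.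

How do the two sides stand against each other, the ring on the left, the triene and sulfur dioxide on the right? The optimised minima carry a reaction energy of 14.3 kcal/mol at B3LYP-D3(BJ)/def2-SVP in the gas phase, in electronic energy, between the separate, relaxed molecules of the two sides. The single points give, in turn, a reaction energy of 9.6 kcal/mol at B3LYP/6-31G(d)//B3LYP-D3(BJ)/def2-SVP in the gas phase, in electronic energy, between the separate, relaxed molecules of the two sides. Next comes a reaction energy of 18.2 kcal/mol at B3LYP-D3(BJ)/def2-TZVP//B3LYP-D3(BJ)/def2-SVP in the gas phase, in electronic energy, between the separate, relaxed molecules of the two sides. The calculation then has a reaction energy of 25.1 kcal/mol at PBE0-D3(BJ)/def2-SVP//B3LYP-D3(BJ)/def2-SVP in the gas phase, in electronic energy, between the separate, relaxed molecules of the two sides. The final entry is a reaction energy of 22.7 kcal/mol at ωB97X-D/def2-TZVP//B3LYP-D3(BJ)/def2-SVP in the gas phase, in electronic energy, between the separate, relaxed molecules of the two sides.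

A sceptic still wants each barrier set against the level at which the structures were found. Take the levels in the same order. With B3LYP-D3(BJ)/def2-SVP as the reference, B3LYP/6-31G(d)//B3LYP-D3(BJ)/def2-SVP moves the barrier, counted from the reactant at its lowest located minimum, by no more than 0.7 kcal/mol, in electronic energy in the gas phase: the two values count as about the same. What of the other basis set? With B3LYP-D3(BJ)/def2-SVP as the reference, B3LYP-D3(BJ)/def2-TZVP//B3LYP-D3(BJ)/def2-SVP gives a barrier, counted from the reactant at its lowest located minimum, that is 4.8 kcal/mol higher, in electronic energy in the gas phase. And the different functional? With B3LYP-D3(BJ)/def2-SVP as the reference, PBE0-D3(BJ)/def2-SVP//B3LYP-D3(BJ)/def2-SVP gives a barrier, counted from the reactant at its lowest located minimum, that is 8.7 kcal/mol higher, in electronic energy in the gas phase. How far off stands the last level? With B3LYP-D3(BJ)/def2-SVP as the reference, ωB97X-D/def2-TZVP//B3LYP-D3(BJ)/def2-SVP gives a barrier, counted from the reactant at its lowest located minimum, that is 16.0 kcal/mol higher, in electronic energy in the gas phase.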